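`O=c1o[cH:2][cH:4][cH:5][c:7]1C(F)(F)F.COB(OC)[C:3]#[CH:9]`

Note to self, reading the drawing alone: on the pyrone, C7 carries the trifluoromethyl group and is joined to the ring carbonyl carbon, while C2 carries one hydrogen and is joined to the ring oxygen; on the alkyne, C3 carries the dimethoxyboryl group and C9 carries one hydrogen. The reaction as drawn: `O=c1o[cH:2][cH:4][cH:5][c:7]1C(F)(F)F.COB(OC)[C:3]#[CH:9]>>COB(OC)[C:3]1=[CH:9][C@:7]2(C(F)(F)F)C(=O)O[C@H:2]1[CH:4]=[CH:5]2`.

As drawn, from left to right, this step is a Diels-Alder reaction of a 2-pyrone with an alkyne.

The pyrone is a six-membered ring made of the ring oxygen, the carbonyl carbon, C7, C5, C4 and C2. Two bonds form, each joining an alkyne carbon to a pyrone carbon. C7-C9 is one new bond: it links the hydrogen-bearing alkyne carbon to the carbon with the trifluoromethyl group. C2-C3 is the other new bond: it links the boron-bearing alkyne carbon to the carbon beside the ring oxygen. Within the pyrone, C4-C2 drops to a single bond, C7-C5 drops to a single bond, and C5-C4 rises to a double bond. C3-C9 is drawn triple in the alkyne and double in the product. The product is bicyclic, with C2 and C7 as bridgeheads and three two-atom bridges between them: C3 and C9, C4 and C5, and the ring oxygen with the carbonyl carbon. C7 now has four carbon neighbours, and the boron stands on an alkene carbon bonded to C2. C2 and C7 are both drawn as stereocentres.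

No structure was relaxed in a solvent model: each such model acts on the gas-phase geometries as they are; every barrier here is an electronic energy at B3LYP-D3(BJ)/def2-SVP; a barrier is counted from the separated molecules. This step's barrier stands at 14.5 kcal/mol in the gas phase and at 17.6 kcal/mol in a conductor-like polarizable continuum model of acetonitrile, a shift of +3.1 kcal/mol with the change of medium. Taking the 389 counted steps of the class together, this change of medium moves the barrier by +1.3 kcal/mol in the median; +0.4 kcal/mol to +2.2 kcal/mol covers eight of ten steps; this step belongs to those counted and lies above that span. If a further step of this class is in question, its barrier in the gas phase plus 1.3 kcal/mol stands for the one in the conductor-like model of acetonitrile, the margin being 0.9 kcal/mol, the span's greatest distance from the median; such a margin leaves the continuum model's own error aside; more than half of the median shift is margin here (0.9 kcal/mol of 1.3 kcal/mol): the direction carries to a further step, the size much less so. Carried out on this step, the rule gives 14.5 kcal/mol plus 1.3 kcal/mol, that is 15.8 kcal/mol, beside 17.6 kcal/mol computed in the conductor-like model of acetonitrile; the gap, 1.8 kcal/mol, lies outside the margin; the barrier in the gas phase, left as it is, lies 3.1 kcal/mol from the value computed in the conductor-like model of acetonitrile.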